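`CC(=O)[C:7]1=[CH:2]C(=O)C=CC1=O` is a six-membered ring with two ring carbonyl groups and an acetyl group. The acetyl group sits on C7 and a hydrogen sits on C2, and each of these two carbons is also joined to a ring carbonyl carbon. The peracid `C[C:8](=[O:5])[O:9][OH:1]` has C8 bearing a methyl group, the carbonyl oxygen O5 and O9; O9 is bonded to O1, and O1 bears H1. The reaction as drawn is `CC(=O)[C:7]1=[CH:2]C(=O)C=CC1=O.C[C:8](=[O:5])[O:9][OH:1]>>CC(=O)[C@:7]12C(=O)C=CC(=O)[C@H:2]1[O:1]2.C[C:8]([OH:5])=[O:9]`. As drawn, from left to right, this step is an epoxidation of an alkene by a peracid (the Prilezhaev reaction). O1 ends up bonded to both C7 and C2 in `CC(=O)[C@@:7]12[O:1][C@@H:2]1C(=O)C=CC2=O`, and H1 ends up on O5 in `C[C:8](=[O:9])[OH:5]`. So C7-O1, C2-O1 and H1-O5 form, while O1-H1 and O1-O9 break. C7-C2 drops to a single bond, O9-C8 rises to a double bond, and C8-O5 drops to a single bond.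

The forecaster reasoned that C7-C2 was a poor donor toward the peroxide bond because of its two flanking ring carbonyl groups and the acetyl group. The oxygen transfer should then be sluggish, with a barrier clearly higher than for a simple alkene. It reasoned that a poor donor needed a stretched peroxide bond, so O1-O9 should change before C2-O1. The forecaster expected a central transition state. The proton transfer and the oxygen transfer should share a single saddle, so the path would run in one stage.

What follows is electronic energy at B3LYP-D3(BJ)/def2-SVP in the gas phase, with each barrier counted from the complex of the two partners, wherever nothing else is named. By bond order is meant the Wiberg bond order in the IAO basis, by charge the IAO charge. For the bonds at O1, once 24% of the stretch of the path in which the bonds change lies behind, the electronic energy at B3LYP-D3(BJ)/def2-SVP in the gas phase has come to 23.1 kcal/mol above the complex of the two partners; C7-O1 measures 2.36 Å (bond order 0.13), C2-O1 measures 1.97 Å (0.25), H1-O5 measures 1.61 Å (0.15), O1-H1 measures 1.01 Å (0.71), O1-O9 measures 1.63 Å (0.77). Where does the transition state lie? The transition state is reached at 39% of the stretch of the path in which the bonds change. The climb to this point amounts to a 37.4 kcal/mol barrier at ωB97M-V/def2-TZVP//B3LYP-D3(BJ)/def2-SVP in the gas phase, in electronic energy, above the complex of the two partners. The profile along the path has a 27.1 kcal/mol barrier at B3LYP-D3(BJ)/def2-SVP in the gas phase, in electronic energy, above the complex of the two partners. The blind forecast of 27.0 kcal/mol for the barrier in electronic energy above the complex of the two partners at B3LYP-D3(BJ)/def2-SVP in the gas phase proved 0.1 kcal/mol too low, which counts as a hit. How far have the bonds come at this point? The blind forecast that the transition state would be central does not hold: judged by how far the bond changes have come at the transition state, 30% on average (under 40% early, over 60% late), the transition state is early; the per cent of the stretch says where it lies on the way, which is another measure. Among the bonds at O1, at the transition state, C2-O1 is further along than C7-O1, and O1-O9 is further along than O1-H1 at the transition state.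

Do the bonds change together or one after the other? Along the path C7-O1 lags behind C2-O1, and along the path O1-O9 changes before O1-H1. Along the path H1-O5 and O1-H1 change together. On the two bonds C2-O1 and O1-O9, C2-O1 reaches half of its change at 38% of the stretch of the path in which the bonds change, and O1-O9 reaches half of its change at 43% of that stretch. As for the sequence of this pair, the blind forecast that O1-O9 would change before C2-O1 along the path stays open: the calculation does not settle it. The forecast that the path would run in one stage holds: the path runs in one stage. For H1-O5 and O1-H1, once 75% of the stretch of the path in which the bonds change lies behind, the electronic energy at B3LYP-D3(BJ)/def2-SVP in the gas phase has come to 11.3 kcal/mol above the complex of the two partners; C7-O1 measures 1.96 Å (bond order 0.51), C2-O1 measures 1.47 Å (0.87), H1-O5 measures 1.22 Å (0.49), O1-H1 measures 1.29 Å (0.37), O1-O9 measures 2.10 Å (0.19). At 75% of that stretch the path is not yet at its end: the energy there lies 52.0 kcal/mol above the minimum at the product end of the path. The step comes with a -40.7 kcal/mol reaction energy at B3LYP-D3(BJ)/def2-SVP in the gas phase, in electronic energy, between the minima at the two ends of the path.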